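`C/[N:8]=[N+:5](\C)[N-:9]C(=O)C(F)(F)F.C/[CH:4]=[CH:2]/OC(F)(F)F`

Which ring do you watch in this step? It is the ring of the five atoms N8, N5, N9, C4 and C2, and you can find all of them in the labelled reaction: `C/[N:8]=[N+:5](\C)[N-:9]C(=O)C(F)(F)F.C/[CH:4]=[CH:2]/OC(F)(F)F>>C[N:8]1[N:5](C)[N:9](C(=O)C(F)(F)F)[C@H:4](C)[C@H:2]1OC(F)(F)F`. As drawn, from left to right, this step is a 1,3-dipolar cycloaddition of an azimine to an alkene.

What stands on the left? One molecule, `C/[N:8]=[N+:5](\C)[N-:9]C(=O)C(F)(F)F`, is the azimine, a chain of the three nitrogens N8, N5 and N9. N8 is drawn with a double bond to N5, N5 carries the formal positive charge and N9 the formal negative one. N8 and N5 each bear a methyl group, and N9 bears a trifluoroacetyl group. The other molecule, `C/[CH:4]=[CH:2]/OC(F)(F)F`, is the alkene, with its double bond between C2 and C4. A methyl group sits on C4 and a trifluoromethoxy group on C2, drawn trans across that double bond.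

And on the right? There is one molecule, `C[C@@H:4]1[C@@H:2](OC(F)(F)F)[N:8](C)[N:5](C)[N:9]1C(=O)C(F)(F)F`, a saturated five-membered ring with no formal charges. Which bonds are new? N8-C2 forms and N9-C4 forms, one at each end of the nitrogen chain. The carbon with the trifluoromethoxy group thus ends up on the nitrogen with the methyl group, and the carbon with the methyl group on the nitrogen with the trifluoroacetyl group. What is gone? No link between two atoms is lost outright, but two double bonds are: N8-N5 drops to a single bond, and C2-C4 drops to a single bond. The formal charges on N5 and N9 are gone too. C2 and C4, each holding one hydrogen, are drawn as stereocentres in the product.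

The geometries, the harmonic frequencies and the energies all come from one level, B3LYP-D3(BJ)/def2-SVP in the gas phase; throughout this class two molecules become one; both reaction energies are differences between the separate, relaxed molecules of the two sides, product side less reactant side; free energies are for ideal gases at 298.15 K, each species at 1 atm. For this step the calculation gives a reaction energy of -50.2 kcal/mol in electronic energy and of -30.4 kcal/mol in free energy: its correction is +19.8 kcal/mol. By itself the entropy term is +16.4 kcal/mol: of two molecules' translation and rotation only one molecule's is left in the product; zero-point energy and thermal enthalpy make up the other +3.4 kcal/mol of the correction. Over all 22,021 computed steps in which two molecules become one, whatever their class, none larger than 28 non-hydrogen atoms, the middle one of the corrections is +18.1 kcal/mol; four in five stay between +16.1 kcal/mol and +19.7 kcal/mol; a step of an unknown class can go by this: add 18.1 kcal/mol to its electronic reaction energy, give or take 2.0 kcal/mol. The margin is too narrow for some kinds of joining, though, whose correction is only about 15 kcal/mol. Among 232 counted steps of this class the median correction is +19.0 kcal/mol; +17.4 kcal/mol to +19.8 kcal/mol holds four in five; the step told here stands at the upper end of that range. On a further step of the class the estimate of the reaction energy in free energy is its electronic reaction energy plus 19.0 kcal/mol, give or take 1.6 kcal/mol, that range's farthest reach from its median; the margins told here describe the correction's spread, not the reaction energy's accuracy. For this step the count of molecules alone leads to -32.1 kcal/mol, the calculation to -30.4 kcal/mol: a gap of 1.7 kcal/mol, inside the count's margin of 2.0 kcal/mol. Worked with the class's median, -50.2 kcal/mol plus 19.0 kcal/mol comes to -31.2 kcal/mol, 0.8 kcal/mol from the computed -30.4 kcal/mol, inside the class's margin of 1.6 kcal/mol; of the two the class's rule lands nearer.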